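`CC(C)/[CH:8]=[S+:9]/[O-:3].COC(OC)[C:2]#[CH:1]`

Ring of five atoms, that's the thing to draw: C8, S9, O3, C1 and C2, the reacting atoms closing on each other at the transition state. Three of them come from `CC(C)/[CH:8]=[S+:9]/[O-:3]`, a chain running C8, S9, O3. C8 is double-bonded to S9, S9 bears a formal plus charge, and O3 bears a formal minus charge and has no other partner. C8 also carries one hydrogen and an isopropyl group. The other two ring atoms come from `[CH:1]#[C:2]C(OC)OC`, where C1 and C2 are the two ends of a triple bond. C1 is the terminal carbon and carries a hydrogen. C2 carries a dimethoxymethyl group: one carbon with a hydrogen and two methoxy groups on it.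

The whole thing with labels on: `CC(C)/[CH:8]=[S+:9]/[O-:3].COC(OC)[C:2]#[CH:1]>>COC(OC)[C:2]1=[CH:1][O:3][S:9][C@H:8]1C(C)C`.

At the reacting atoms, C8-C2 forms, joining the carbon end of the chain to the substituted end of the triple bond. O3-C1 forms as well, joining the oxygen end to the terminal carbon. In the same step, C8-S9 drops to a single bond and C2-C1 drops to a double bond.

The product is `COC(OC)[C:2]1=[CH:1][O:3][S:9][C@H:8]1C(C)C`. Read round its five-membered ring: O3, C1, C2, C8, S9, back to O3. Both formal charges are gone. S9 stands between O3 and C8 and carries no substituent. C1 keeps its hydrogen and is now bonded to O3. C2 keeps the dimethoxymethyl group, outside the ring, and is now bonded to C8. The isopropyl group and the hydrogen stay on C8, which now has four different substituents and is drawn as one stereoisomer.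

As drawn, this reaction is a 1,3-dipolar cycloaddition of a sulfine (a thiocarbonyl oxide) to an alkyne; a card of that class is counted over 49 such reactions that we have computed ourselves, each with a path that joins its two ends; all of them are computed here along the path that bonds the substituted carbon of the alkyne to the carbon end of the dipole, and vary in the group trans to the oxygen on the thiocarbonyl S-oxide's hydrogen-bearing carbon and in the group on the triple bond. A barrier counts from the separated molecules; all energies are electronic, at ωB97M-V/def2-TZVP//B3LYP-D3(BJ)/def2-SVP in the gas phase. Eight of ten barriers of the card lie between 14.8 kcal/mol and 23.4 kcal/mol; the median is 16.8 kcal/mol. How far such an estimate carries, the members show: left out in turn and given the median of the others, they are missed by 2.6 kcal/mol on the mean; for 53% of them the estimate lies within two kcal/mol. Left out in its turn, this reaction is given 16.8 kcal/mol. Computed for this reaction itself, the barrier is 19.6 kcal/mol. Among the card's barriers this one lies inside the span that holds eight of ten. The estimate missed by 2.8 kcal/mol, too low; that is about as large as the card's mean error of 2.6 kcal/mol. At the saddle point, for C8-C2 the card's middle eight tenths run from 2.29 Å to 2.43 Å, the card's estimate is 2.35 Å, the calculated length 2.27 Å; for O3-C1 the card's middle eight tenths run from 1.92 Å to 2.09 Å, the card's estimate is 2.02 Å, the calculated length 2.08 Å. The saddle point is early, judged by how far the bond changes have come.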